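Only the two structures, the bonds that change, the level, the medium and the question lay before the forecaster; no number from the calculation did. The reaction is drawn as `[C:2]([C@H]1C[C@@]2(C)C(CC1)=CC=C[C@@H]2C)(=[CH2:6])C(=O)O.[N:5]([CH2:8])(C)C>>[CH2:6]([CH2:8][N:5](C)C)[C:2](C(=O)O)[C@@H]1CCC2[C@@](C)([C@H](C=CC=2)C)C1`. In the substrate, C2 carries the carboxylic acid group and a ring carbon, and it is double-bonded to the methylene carbon C6. In the dimethylaminomethyl radical, the radical carbon C8 is bonded to N5. C6-C8 forms and C6-C2 drops to a single bond, which leaves the radical site on C2 in the product. As drawn, the step is an attack of a carbon radical at the methylene end of an alkene that bears a carbonyl group.

The forecaster judged that the lone pair on nitrogen made the radical strongly nucleophilic. The forecaster thought the carboxylic acid group made the alkene electron-poor, and it expected a good polar match. The forecaster expected C6 to remain open, with the ring system one atom from the forming bond. The forecaster reasoned that a sigma bond would form at the expense of a pi bond, and that the carboxylic acid group would stabilise the tertiary radical on C2. It expected a clearly exothermic step, with an early transition state and a long forming bond. The forecaster expected a small electronic barrier. It reasoned that little translational entropy would be lost on reaching the transition state from the bound pair. It thought that the tightening of floppy contacts would add to the free energy barrier.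

The measure is gas-phase free energy (298 K, 1 atm, low modes treated after Grimme), from the complex of both partners. The origin of both energies and geometries is OrbMol v2, which is a neural network potential.

The optimised alkene bond appears as C6-C2 at 1.33 Å at the start of the path, then C6-C2 at 1.35 Å in the transition structure, then C6-C2 at 1.48 Å at the end of the path. The bond between nitrogen and the radical carbon appears as N5-C8 at 1.37 Å at the path's start, then N5-C8 at 1.36 Å at the saddle point, then N5-C8 at 1.44 Å at the product end. For the step as a whole, the computation gives a reaction energy that comes to -17.8 kcal/mol from one end of the path to the other. The computed transition state has a barrier that comes to 2.8 kcal/mol. The blind guess of 6.0 kcal/mol for the barrier lies 3.2 kcal/mol over the calculated value. The new bond shows C6-C8 of length 1.56 Å at the path's end. The same bond appears as C6-C8 at 2.45 Å in the transition state, and the forecast of 2.38 Å for C6-C8 is 0.07 Å shorter than the calculated value. One arrangement and conformer of the partners was followed, and a lower one may exist. The potential approximates ωB97M-V with def2-TZVPD.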